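`C[C@H:8]1[CH:3]=[C:2](c2ccccc2F)[O:4]1`

On C8 sit a methyl group and one hydrogen, and C8 is the one stereocentre of the molecule as drawn. Its neighbour C3 carries a single hydrogen. C2 has no hydrogen; it carries a phenyl ring with a fluorine on the ring carbon next to the point of attachment. The oxygen, O4, carries no group and joins C2 to C8.

The starting molecule is `C[C@H:8]1[CH:3]=[C:2](c2ccccc2F)[O:4]1`. It holds a four-membered ring of three carbons and one oxygen, with one carbon-carbon double bond in the ring. That double bond lies between C2 and C3, so O4 sits on an alkene carbon at one end and on the saturated carbon C8 at the other.

The step opens the ring. O4-C8 breaks, and no new connection between atoms is made. The other three changes are changes of order between atoms that are already bonded. O4-C2 rises to a double bond, C3-C8 rises to a double bond, and C2-C3 drops to a single bond.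

The product is `C/[CH:8]=[CH:3]/[C:2](c1ccccc1F)=[O:4]`, an open chain of four carbons that ends in a ketone. The methyl group stays on C8, which is now an alkene carbon with its one hydrogen, and the stereocentre is gone. C3 keeps its hydrogen. The fluorophenyl ring stays on C2, now the carbonyl carbon, with O4 as the carbonyl oxygen, and the fluorine keeps its place on that ring. The alkene is drawn trans: the methyl group on C8 and the carbonyl carbon on C3 stand on opposite sides of it.

A card of this reaction's class is counted over 54 reactions that we have computed ourselves, each with a path that joins its two ends; each is, as drawn, a four-electron ring opening of a 2H-oxete; all of them are computed here along the path that forms the new stereogenic double bond in the (E) form, start from a 2H-oxete with two groups, one of them a methyl group, and have 10 to 16 non-hydrogen atoms in all. Energies are electronic energies at ωB97M-V/def2-TZVP//B3LYP-D3(BJ)/def2-SVP in the gas phase; a barrier counts from the minimum at the reactant end of the path. On the card the middle eight tenths of the barriers run from 18.9 kcal/mol to 26.8 kcal/mol, around a median of 24.9 kcal/mol. How far such an estimate carries, the members show: left out in turn and given the median of the others, they are missed by 2.8 kcal/mol on the mean; for 56% of them the estimate lies within two kcal/mol. The card's estimate for this reaction, made without it, comes to 24.9 kcal/mol. Its calculated barrier is 25.8 kcal/mol. Among the card's barriers this one lies inside the span that holds eight of ten. The estimate missed by 0.9 kcal/mol, too low; that is smaller than the card's mean error of 2.8 kcal/mol. At the saddle point, for O4-C8 eight of ten of the card's reactions have 1.96 Å to 2.07 Å, the card estimates 1.98 Å, and the calculation gives 1.97 Å. By how far its bonds have changed, this is a central transition state.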